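Which bonds are new and which are gone in the step below, and what margin belongs on a further step of its class? The step is `O=[N+]([O-])c1ccc(-c2ccc[c:9](-[c:5]3[n:3][o:4][c:1](=O)[o:8]3)c2)cc1>>O=[C:1]=[O:4].O=[N+]([O-])c1ccc(-c2ccc[c:9]([N:3]=[C:5]=[O:8])c2)cc1`. The step drawn here, read from left to right, is a loss of carbon dioxide from a dioxazolone to an isocyanate (the Lossen type).

The reactant is one molecule, and its heterocycle is a five-membered ring of two carbons, two oxygens and one nitrogen. Inside that ring the atoms run C5, N3, O4, C1, O8, and O8 closes back onto C5. C5 is double-bonded to N3 and carries an aryl group through C9. C1 bears a carbonyl oxygen outside the ring, with O4 and O8 as its ring neighbours. None of these five ring atoms bears a hydrogen. The aryl group is a benzene ring with a second benzene ring meta to C9, and this second ring has a nitro group para to the link between the two rings.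

The product side has two molecules. One is carbon dioxide, built from C1, O4 and the carbonyl oxygen of the reactant. The other is the aryl isocyanate, in which N3 is bonded to C9 and to C5, and C5 is bonded to O8.

One bond is new: C9-N3. Three bonds are gone: C9-C5, N3-O4 and C1-O8. C5-O8 rises to a double bond. O4-C1 rises to a double bond.

Reaction energies are differences between the separate, relaxed molecules of the two sides; the energies are electronic, in the gas phase; the geometries come from B3LYP-D3(BJ)/def2-SVP and stay the same at both levels. The reaction energy of this step is -41.5 kcal/mol at B3LYP-D3(BJ)/def2-SVP, -38.4 kcal/mol at ωB97M-V/def2-TZVP, a shift of +3.1 kcal/mol. Among the 256 steps counted for this class, the median shift is +3.1 kcal/mol and eight of ten fall between +2.8 kcal/mol and +3.5 kcal/mol; this step, one of those counted, lies inside that span. With a further step of this class in hand, its reaction energy at B3LYP-D3(BJ)/def2-SVP plus 3.1 kcal/mol stands for the one at ωB97M-V/def2-TZVP; 0.4 kcal/mol is the margin, that span's farthest reach from its median; what the margin covers is the shift's spread among the counted steps, not the error of either level. On this step -41.5 kcal/mol plus 3.1 kcal/mol gives -38.4 kcal/mol, which is the value computed at ωB97M-V/def2-TZVP to the tenth.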